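One group separates the two reactions. The ethoxycarbonyl member runs as `CCOC(=O)C[N+:2]([B-:9](F)(F)[CH2:6][CH:5]=[CH2:3])=[CH2:7]>>CCOC(=O)C[N:2]([B:9](F)F)[CH2:7][CH2:3][CH:5]=[CH2:6]`, and the 3-fluorophenyl member starts from `[CH2:3]=[CH:5][CH2:6][B-:9](F)(F)[N+:2](=[CH2:7])Cc1cccc(F)c1`. In each reactant N2 carries a methylene carbon, and that methylene bears the ethoxycarbonyl group in one member and the 3-fluorophenyl group in the other. The rest of the two structures is alike: the allyl chain C6, C5, C3 on B9, two fluorines on B9, and the methylene end C7 double-bonded to N2.

Where does the varied group stand relative to the reacting atoms? As drawn, C3-C7 forms and C6-B9 breaks. C5-C6 rises to a double bond, C3-C5 drops to a single bond, and N2-C7 drops to a single bond. The reacting atoms C3, C5, C6, B9, N2 and C7 make a ring of six atoms. The group stands one methylene away from N2, on no atom that gains or loses a bond.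

What does this remote swap do to the barrier? All energies in this text share one convention: the level is ωB97M-V/def2-TZVP//B3LYP-D3(BJ)/def2-SVP in the gas phase, the energies are given in electronic energy and a barrier is counted from the reactant at its lowest located minimum, unless something else is named. From the 3-fluorophenyl member to the ethoxycarbonyl member the barrier in electronic energy above the reactant at its lowest located minimum at ωB97M-V/def2-TZVP//B3LYP-D3(BJ)/def2-SVP in the gas phase goes down by 1.8 kcal/mol, from 9.2 kcal/mol to 7.4 kcal/mol.

How far along the path does each saddle point lie? For the quantities used from here on, bond orders are Wiberg bond orders in the IAO basis and charges are IAO charges, at B3LYP-D3(BJ)/def2-SVP. The transition state is early in both members.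

What happens at the reacting atoms themselves? N2 holds both C7 and B9. The bonds to ask about are then C3-C7, which closes at C7, and C6-B9, which opens at B9. How long is each at the saddle point, and what charge sits on the atoms at their ends? The two members are about the same in the C3-C7 distance, the C6-B9 distance, the charge on C3, the charge on C6, the charge on B9 and the charge on C7, all at the transition state.

Where does the step end? The formal charges on N2 and B9 are gone in `[CH2:6]=[CH:5][CH2:3][CH2:7][N:2](CC(=O)OCC)[B:9](F)F` and in `[CH2:6]=[CH:5][CH2:3][CH2:7][N:2](Cc1cccc(F)c1)[B:9](F)F`. Each product has a neutral boron with two fluorines on N2, and a chain C7, C3, C5, C6 that ends in a terminal double bond. The reaction energy in electronic energy between the reactant and the product, each at its lowest located minimum at ωB97M-V/def2-TZVP//B3LYP-D3(BJ)/def2-SVP in the gas phase for the 3-fluorophenyl member, -24.9 kcal/mol, is higher than that for the ethoxycarbonyl member, -26.8 kcal/mol.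

How do the barriers look at the level of the geometries? There, the barrier in electronic energy above the reactant at its lowest located minimum at B3LYP-D3(BJ)/def2-SVP in the gas phase for the 3-fluorophenyl member, 5.1 kcal/mol, and that for the ethoxycarbonyl member, 4.5 kcal/mol, are about the same.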